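`Cl[C:3]#[N+:9][O-:5].CN(c1ccccc1)[C:7]#[N:4]`

We change one atom. The chloro member carries chlorine on C3, the bromo member carries bromine on that same carbon, and the partner with the cyano group is the same molecule in both. Let us put the chloro reaction on the board: `Cl[C:3]#[N+:9][O-:5].CN(c1ccccc1)[C:7]#[N:4]>>CN(c1ccccc1)[c:7]1[o:5][n:9][c:3](Cl)[n:4]1`. For the bromo member we write `[O-][N+]#CBr` as the reactant with the halogen, and the product becomes `CN(c1ccccc1)c1nc(Br)no1`.

Now we read the drawing. C3 and N9 share a triple bond, and so do C7 and N4. O5 carries the formal negative charge and N9 the formal positive charge. Two bonds form, C3-N4 and O5-C7, so the product is a ring of five atoms. The methyl and phenyl groups on the amine nitrogen stay outside that ring.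

Where does the change sit? The halogen stands directly on C3, an atom that gains a bond. O5-C7 starts from the oxygen at the other end of the unit, with N9 between that oxygen and C3.

So we have some open questions. What does swapping the halogen do to the barrier? Does the bond at C3 respond, the bond at O5, or both? And where does each reaction end?

We start with the height of the step. Here the level is ωB97M-V/def2-TZVP//B3LYP-D3(BJ)/def2-SVP in the gas phase, energies are told in electronic energy and a barrier is measured from the separated molecules, save where something else is named. For the two halogens, from the chloro member to the bromo member the barrier in electronic energy above the separated molecules at ωB97M-V/def2-TZVP//B3LYP-D3(BJ)/def2-SVP in the gas phase goes up by 1.8 kcal/mol, from 9.7 kcal/mol to 11.5 kcal/mol.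

Now we go to the two saddle points and look at them side by side. Bond orders are Wiberg bond orders in the IAO basis, at B3LYP-D3(BJ)/def2-SVP. The halogen sits on C3, and the bond to ask about next is C3-N4. The optimised structures have C3-N4 at 2.05 Å and O5-C7 at 2.46 Å at the transition state of the chloro member, and C3-N4 at 2.04 Å and O5-C7 at 2.42 Å at the transition state of the bromo member. The two members are about the same in the C3-N4 distance, the mean share of their change in bond order that the two forming bonds have made and the synchronicity, all at the transition state.

Next we take the bond at the oxygen end, O5-C7. O5-C7 at the transition state of the chloro member, 2.46 Å, is longer than that bond at the transition state of the bromo member, 2.42 Å.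

Where do these saddle points stand along the path? The transition state is early in both members.

Then we turn to the products, which again differ only in the halogen on C3. The reaction energy in electronic energy between the separate, relaxed molecules of the two sides at ωB97M-V/def2-TZVP//B3LYP-D3(BJ)/def2-SVP in the gas phase for the bromo member, -72.0 kcal/mol, is higher than that for the chloro member, -75.4 kcal/mol.

Finally we return to the barriers: the barrier in electronic energy above the separated molecules at B3LYP-D3(BJ)/def2-SVP in the gas phase for the bromo member, 7.7 kcal/mol, is higher than that for the chloro member, 5.7 kcal/mol.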